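`O=C1CC/[N+:9](=[CH:2]/C2CC2)[N-:4]1.C[CH:5]=[O:3]`

Notes to self on this step, so I can redo it from the drawing alone. Start with the neighbours of the reacting atoms. C2 carries a cyclopropyl group and one hydrogen, and a double bond ties it to N9, which holds the formal plus charge. N9 is also bonded to N4, which holds the formal minus charge. The carbonyl group of the ring is bonded to N4, and a methylene group is bonded to N9. That ring has five atoms: two nitrogens, the carbonyl carbon and two methylene carbons. The other molecule is small: C5 carries a methyl group and one hydrogen, and a double bond ties it to O3.

Drawn in full, the reaction is `O=C1CC/[N+:9](=[CH:2]/C2CC2)[N-:4]1.C[CH:5]=[O:3]>>C[C@@H:5]1[N:4]2C(=O)CC[N:9]2[C@H:2](C2CC2)[O:3]1`.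

The step drawn here, read from left to right, is a 1,3-dipolar cycloaddition of an azomethine imine to a carbonyl group.

Reading the two sides of the drawing, two bonds form: C2-O3 and N4-C5. C2-N9 drops to a single bond, and O3-C5 drops to a single bond. C2, N9 and N4 are the three atoms of the dipole, with N9 in the middle, and C5 and O3 are the two atoms that add across its ends. The product holds two five-membered rings that share a nitrogen-nitrogen bond, and the cyclopropyl and methyl groups stay on as substituents of the new ring. C2 and C5 are drawn with a defined configuration in the product. The transition state on this path is exo.

For these notes, energies are given in electronic energy at B3LYP-D3(BJ)/def2-SVP in the gas phase and a barrier is counted from the complex of the two partners, unless something else is named, and by bond order is meant the Wiberg bond order in the IAO basis.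

What lengths and bond orders do C2-O3 and N4-C5 have on the climb? At 50% of the stretch of the path in which the bonds change, the electronic energy at B3LYP-D3(BJ)/def2-SVP in the gas phase is 15.7 kcal/mol above the complex of the two partners, with C2-O3 at 2.03 Å (bond order 0.30), N4-C5 at 1.94 Å (0.45).

Where does the transition state lie? The transition state is reached at 53% of the stretch of the path in which the bonds change.

And judged by the bonds themselves? Judged by how far the bond changes have come at the transition state, 44% on average (under 40% early, over 60% late), the transition state is central; the per cent of the stretch says where it lies on the way, which is another measure.

How high is that transition state? The calculation gives a 15.9 kcal/mol barrier in electronic energy above the complex of the two partners at B3LYP-D3(BJ)/def2-SVP in the gas phase, with a 14.7 kcal/mol barrier in electronic energy above the complex of the two partners at ωB97M-V/def2-TZVP//B3LYP-D3(BJ)/def2-SVP in the gas phase right beside it.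

Along the path the bonds change in one stage.

What do C2-O3 and N4-C5 show toward the close of that stretch? At 99% of the stretch of the path in which the bonds change, the electronic energy at B3LYP-D3(BJ)/def2-SVP in the gas phase is 4.9 kcal/mol below the complex of the two partners, with C2-O3 at 1.44 Å (bond order 0.90), N4-C5 at 1.51 Å (0.90).

The point at 99% of that stretch is not the path's end: its energy stands 6.3 kcal/mol above the minimum at the product end of the path.

The step has a -11.2 kcal/mol reaction energy in electronic energy between the minima at the two ends of the path at B3LYP-D3(BJ)/def2-SVP in the gas phase.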